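Start with what sits on the reacting carbons. The diene `[CH2:2]=[CH:7]/[CH:6]=[CH:1]\Cl` carries a chlorine on its end carbon C1, while its other end, C2, is a plain methylene. In the quinone `O=C1C=CC(=O)[C:4](Cl)=[CH:9]1` the reacting double bond C4-C9 lies between the two carbonyl groups, and C4 bears a chlorine as well. The new bonds are C2-C4 and C1-C9, both of which form. C2-C7 drops to a single bond, C6-C1 drops to a single bond, and C4-C9 drops to a single bond. C7-C6 rises to a double bond. The product `O=C1C=CC(=O)[C@@]2(Cl)CC=C[C@H](Cl)[C@@H]12` has a new six-membered ring fused to the quinone ring. At the transition state the reacting atoms form a ring of six atoms, and the approach is endo.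

The forecaster reasoned that a double bond flanked by two carbonyl groups should react readily with a diene. It reasoned that the chlorine on C1 would do little to help the diene, and that the chlorine on C4 would add some cost at the carbon that ends up with four non-hydrogen neighbours. For the reaction energy the forecaster argued that trading two pi bonds for two sigma bonds should release a good deal of energy. It thought that the loss of conjugation in the quinone and the two nearby chlorines would take some of that back.

Before any number, the convention: energies are given in electronic energy at ωB97M-V/def2-TZVP//B3LYP-D3(BJ)/def2-SVP in the gas phase, unless something else is named, and a barrier is counted from the separated molecules. For this saddle point the calculation gives a barrier in electronic energy above the separated molecules at ωB97M-V/def2-TZVP//B3LYP-D3(BJ)/def2-SVP in the gas phase that comes to 21.2 kcal/mol. The blind forecast of 16.0 kcal/mol for the barrier in electronic energy above the separated molecules at ωB97M-V/def2-TZVP//B3LYP-D3(BJ)/def2-SVP in the gas phase was 5.2 kcal/mol too low. On the energy of the whole step, the blind forecast of -30.0 kcal/mol for the reaction energy in electronic energy between the separate, relaxed molecules of the two sides at ωB97M-V/def2-TZVP//B3LYP-D3(BJ)/def2-SVP in the gas phase was 13.4 kcal/mol too high.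

Now the same saddle point in other kinds of energy. With the vibrations counted in, going from electronic energy to electronic energy with zero-point energy at B3LYP-D3(BJ)/def2-SVP in the gas phase raises the barrier, counted from the separated molecules, by 1.5 kcal/mol. The enthalpy of activation is the heat content of the transition state minus that of the starting molecules, thermal terms included. For this step, going from electronic energy to enthalpy at B3LYP-D3(BJ)/def2-SVP in the gas phase moves the barrier, counted from the separated molecules, by 0.7 kcal/mol, which counts as about the same. The free energy is another matter: the computed value is a barrier in free energy (harmonic, 1 atm) above the separated molecules at ωB97M-V/def2-TZVP//B3LYP-D3(BJ)/def2-SVP in the gas phase that comes to 37.0 kcal/mol. Treating the soft vibrations differently leads to a barrier in free energy (low modes after Grimme, 1 atm) above the separated molecules at ωB97M-V/def2-TZVP//B3LYP-D3(BJ)/def2-SVP in the gas phase that comes to 37.3 kcal/mol. Changing the standard state leaves a barrier in free energy (harmonic, 1 M) above the separated molecules at ωB97M-V/def2-TZVP//B3LYP-D3(BJ)/def2-SVP in the gas phase that comes to 35.1 kcal/mol.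

Then the method, with the structures kept as they are: on the geometries optimised at B3LYP-D3(BJ)/def2-SVP, the saddle point's and those of the minima on both sides, the barrier in electronic energy above the separated molecules in the gas phase comes to 13.7 kcal/mol at B3LYP-D3(BJ)/def2-SVP, 11.8 kcal/mol at PBE0-D3(BJ)/def2-SVP, 21.0 kcal/mol at ωB97X-D/6-311+G(d,p) and 21.2 kcal/mol at ωB97M-V/def2-TZVP. Against the geometry's own method, going from B3LYP-D3(BJ)/def2-SVP to PBE0-D3(BJ)/def2-SVP//B3LYP-D3(BJ)/def2-SVP, in electronic energy in the gas phase, lowers the barrier, counted from the separated molecules, by 2.0 kcal/mol. In the other direction, going from B3LYP-D3(BJ)/def2-SVP to ωB97X-D/6-311+G(d,p)//B3LYP-D3(BJ)/def2-SVP, in electronic energy in the gas phase, raises the barrier, counted from the separated molecules, by 7.2 kcal/mol.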